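`C[C@H:9]1[CH:3]=[C:1](c2cccc([N+](=O)[O-])c2)[CH2:2][C:7]1=[O:5]>>C/[CH:9]=[CH:3]/[C:1](c1cccc([N+](=O)[O-])c1)=[CH2:2].[C-:7]#[O+:5]`

`C[C@H:9]1[CH:3]=[C:1](C=O)[CH2:2][C:7]1=[O:5]>>C/[CH:9]=[CH:3]/[C:1](C=O)=[CH2:2].[C-:7]#[O+:5]`

Taken from left to right as drawn, the one reaction is a cheletropic loss of carbon monoxide from a cyclic ketone to a diene and so is the other.

One group tells the two drawings apart: C1 carries a 3-nitrophenyl ring in the 3-nitrophenyl member and a formyl group in the formyl member. On the left-hand side of each reaction stands one molecule, a five-membered ring ketone built from C7, C9, C3, C1 and C2, with its carbonyl at C7-O5, a carbon-carbon double bond at C3-C1 and a methyl group on C9. On the right-hand side stand two molecules: an open-chain diene and carbon monoxide. The bond changes read alike for both members. C9-C7 and C2-C7 break, and the ring is gone. C9-C3 rises to a double bond, C1-C2 rises to a double bond, and C3-C1 drops to a single bond. C7-O5 rises to a triple bond, drawn with a formal negative charge on C7 and a formal positive charge on O5. The changed group sits directly on C1 on both sides, an atom whose bonds change. On the left, C1 is a ring carbon of the double bond, one atom away from C7 through C2. On the right, C1 is an inner carbon of the diene, between C3 and C2. In the 3-nitrophenyl member, the nitro group stands at the meta position of the ring attached to C1.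

A reaction energy is, for both members, the difference between the separate, relaxed molecules of the two sides, left-hand side subtracted from right-hand side; the reaction energies compared are electronic ones, from the single level B3LYP-D3(BJ)/def2-SVP; the same structures, those optimised in the gas phase, are used in both media; reaction energies are ranked with their signs, the more negative being the lower, and not ranked at 1.0 kcal/mol or less apart.

The 3-nitrophenyl member has a reaction energy of 30.0 kcal/mol in the gas phase, the formyl member one of 28.5 kcal/mol: a difference of 1.5 kcal/mol, and the formyl member lies lower.

Taken in a conductor-like polarizable continuum model of acetonitrile, the reaction energy is 32.7 kcal/mol in the 3-nitrophenyl member's case and 31.5 kcal/mol in the formyl member's: the formyl member is lower in reaction energy by 1.2 kcal/mol.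

Subtracting the 3-nitrophenyl member's reaction energy from the formyl member's gives the energy of a formal exchange: the formyl member's reaction forwards, the 3-nitrophenyl member's backwards.

As the medium changes, the 3-nitrophenyl member's reaction energy shifts by +2.7 kcal/mol, the formyl member's by +3.0 kcal/mol; with its sign, the difference is -1.5 kcal/mol before and -1.2 kcal/mol after the change, 0.3 kcal/mol apart.

For 320 pairs from 264 reactions of the class, signs aside, the median is 2.3 kcal/mol for a reaction energy's shift and 0.4 kcal/mol for a difference's change, and 0.9 kcal/mol bounds the change in eight pairs out of ten; a lower member is named in the gas phase in 192 pairs; in the conductor-like model of acetonitrile that member stays lower in 175, gives way in none, and the call is too close in 17; this pair is part of that count.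

On a further pair from this class, the difference in the gas phase is kept as the estimate in the conductor-like model of acetonitrile, with 0.9 kcal/mol either way covering eight cases out of ten; in 175 of the 192 ranked pairs the lower member stays the same; the 0.4 kcal/mol of a difference compares with 2.3 kcal/mol for a reaction energy on its own: at least double; agreement between the two settings is counted; the accuracy of the continuum model is a separate matter.

Held against that rule, this pair's difference changes by 0.3 kcal/mol, within the rule's 0.9 kcal/mol; the ranking is the same both times: the formyl member lies lower in the gas phase and in the conductor-like model of acetonitrile.

How often such an estimate holds was counted on some computed cases of the class; for further cases it may hold less often.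

The gas-phase reaction energies are better taken from ωB97M-V/def2-TZVP, which on the same geometries gives +24.5 kcal/mol for the 3-nitrophenyl member and +24.5 kcal/mol for the formyl member. By those values the two reaction energies are too close to rank. In acetonitrile, by the same solvent shifts as above, they become +27.2 kcal/mol for the 3-nitrophenyl member and +27.5 kcal/mol for the formyl member, so there the two reaction energies are too close to rank.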